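What happens to the barrier of this step when I take it to other levels of theory?

Start with the drawing: take the reaction as drawn, `CC[C:8](=O)[O:6]/[C:3](C)=[N:4]/c1ccc(F)cc1>>CC[C:8](=O)[N:4](c1ccc(F)cc1)[C:3](C)=[O:6]`, and look at what sits on the reacting atoms. On the left, C8 is a carbonyl carbon carrying an ethyl group, and it is tied through O6 to C3. C3 bears a methyl group and a double bond to N4, and N4 carries a phenyl ring with fluorine on it. On the right, N4 holds that ring, C8 and C3, and C3 keeps its methyl group and has a double bond to O6. So N4-C8 forms and O6-C8 breaks, C3-N4 drops to a single bond, and C3-O6 rises to a double bond. The step drawn here, read from left to right, is a Mumm rearrangement.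

The saddle point between these two structures and the minima on both sides were optimised at B3LYP-D3(BJ)/def2-SVP, and each other level you will meet is a single point on those geometries. That leaves two questions open. How high is the barrier at each level? And how far, and which way, does each level shift it from the level of the geometry? One convention comes ahead of any number: energies are given in electronic energy at B3LYP-D3(BJ)/def2-SVP in the gas phase and a barrier is counted from the reactant at its lowest located minimum, unless something else is named.

Take the shifts one at a time, on the saddle point you have just seen. For the first of the other levels, in electronic energy in the gas phase, the change from B3LYP-D3(BJ)/def2-SVP to B3LYP/6-31G(d)//B3LYP-D3(BJ)/def2-SVP raises the barrier, counted from the reactant at its lowest located minimum, by 1.6 kcal/mol. Turn to the second: in electronic energy in the gas phase, the change from B3LYP-D3(BJ)/def2-SVP to M06-2X/6-311+G(d,p)//B3LYP-D3(BJ)/def2-SVP raises the barrier, counted from the reactant at its lowest located minimum, by 4.3 kcal/mol. With the third, in electronic energy in the gas phase, the change from B3LYP-D3(BJ)/def2-SVP to PBE0-D3(BJ)/def2-SVP//B3LYP-D3(BJ)/def2-SVP moves the barrier, counted from the reactant at its lowest located minimum, by 0.1 kcal/mol: the two values count as about the same. And for the fourth, in electronic energy in the gas phase, the change from B3LYP-D3(BJ)/def2-SVP to ωB97M-V/def2-TZVP//B3LYP-D3(BJ)/def2-SVP raises the barrier, counted from the reactant at its lowest located minimum, by 2.4 kcal/mol.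

Those are differences. What height does each level give for the saddle point itself? Level after level on the same structures (the saddle point and the minima on both sides, from B3LYP-D3(BJ)/def2-SVP), the barrier in electronic energy above the reactant at its lowest located minimum in the gas phase reads 17.4 kcal/mol at B3LYP-D3(BJ)/def2-SVP, 19.0 kcal/mol at B3LYP/6-31G(d), 21.7 kcal/mol at M06-2X/6-311+G(d,p), 17.3 kcal/mol at PBE0-D3(BJ)/def2-SVP and 19.8 kcal/mol at ωB97M-V/def2-TZVP.

Now the reaction energies, with the product on the right of the drawing in view. The calculation arrives at a -14.4 kcal/mol reaction energy at B3LYP-D3(BJ)/def2-SVP in the gas phase, in electronic energy, between the reactant and the product, each at its lowest located minimum. The next level yields a -10.0 kcal/mol reaction energy at B3LYP/6-31G(d)//B3LYP-D3(BJ)/def2-SVP in the gas phase, in electronic energy, between the reactant and the product, each at its lowest located minimum. Then comes a -12.5 kcal/mol reaction energy at M06-2X/6-311+G(d,p)//B3LYP-D3(BJ)/def2-SVP in the gas phase, in electronic energy, between the reactant and the product, each at its lowest located minimum. After it stands a -15.0 kcal/mol reaction energy at PBE0-D3(BJ)/def2-SVP//B3LYP-D3(BJ)/def2-SVP in the gas phase, in electronic energy, between the reactant and the product, each at its lowest located minimum. The series closes with a -12.3 kcal/mol reaction energy at ωB97M-V/def2-TZVP//B3LYP-D3(BJ)/def2-SVP in the gas phase, in electronic energy, between the reactant and the product, each at its lowest located minimum.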